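The question: for the step `Clc1cccc([N:9]=[N+:8]=[N-:7])c1.C1C[CH:5]=[CH:1]O1>>Clc1cccc([N:9]2[N:8]=[N:7][C@H:1]3OCC[C@@H:5]23)c1`, how high is the barrier, how long are the two forming bonds at the transition state, and how far along the path does that transition state lie?

On seeing the structures, the forecaster reasoned that the ring oxygen should push electron density onto C5. The step drawn here, read from left to right, is a 1,3-dipolar cycloaddition of an azide to an alkene. Partner A is `[N-:7]=[N+:8]=[N:9]c1cccc(Cl)c1`, which bears N7, N8 and N9, and partner B is `[CH:5]1=[CH:1]OCC1`, which bears C1 and C5. In the drawing, N9 bears the aryl ring with its chlorine, C1 bears the ring oxygen, and C5 is joined to C1 by the double bond. Two bonds form, N9-C5 and N7-C1.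

The forecaster thought that the chlorine would make partner A a little more electrophilic at N9. It mistook N7 for the nucleophilic end of partner A, which in an azide is the substituted nitrogen, here N9, and it reasoned that C1 would be the weaker nucleophile of partner B. To the forecaster, the main interaction should therefore be C5 reaching toward N9. It expected a clearly asynchronous saddle point, with N9-C5 noticeably more advanced and N7-C1 trailing. The forecaster argued that bringing the partners to the encounter geometry and distorting both would cost energy. It judged N7 with C1 to be the weaker match for the second bond, and it expected that to add to the barrier above the complex. The forecaster reasoned that the forming bonds would still be long and that both partners would be only partly distorted. It concluded that the transition state would be central, with both partners still recognizable.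

Now the calculation, beginning with the geometry. The optimised saddle point has an N9-C5 distance of 2.19 Å at the transition state. The forecast of 2.12 Å for N9-C5 is 0.07 Å shorter than the calculated value and counts as a hit. For the bond from N7, the same structure shows an N7-C1 distance of 2.14 Å. The forecast of 2.35 Å for N7-C1 is 0.21 Å longer than the calculated value. The product has an N9-C5 distance of 1.46 Å at the product end of the path and an N7-C1 distance of 1.49 Å.

The bond orders are of Wiberg's kind, in the IAO basis and the charges are IAO charges, at B3LYP-D3(BJ)/def2-SVP. How far have the bonds come at the saddle point? The forming pair carries a bond order of 0.31 for N9-C5 at the transition state and a bond order of 0.34 for N7-C1. Within the two partners, the structure has a bond order of 1.35 for N9-N8, a bond order of 2.08 for N7-N8 and a bond order of 1.45 for C5-C1. Expressed as progress, N9-C5 has made 32% of its change in bond order, and N7-C1 has made 36% of its change in bond order. The two forming bonds have made 34% of their change in bond order on average. The structure carries a synchronicity of 0.94 at the transition state. The saddle point is more synchronous than the forecaster expected, with no lead for N9-C5. Along the path the bonds change in one stage. The blind forecast that the transition state would be central does not hold: the saddle point is early.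

Charge moves between the partners as well: partner A has taken up 0.15 e of charge at the transition state, and partner B has given up 0.15 e of charge at the transition state. On the frontier orbitals, the gap from the HOMO of partner A to the LUMO of partner B at B3LYP-D3(BJ)/def2-SVP, 7.4 eV, is larger than the gap from the HOMO of partner B to the LUMO of partner A at B3LYP-D3(BJ)/def2-SVP, 4.4 eV.

The energies remain. What follows is free energy (low modes after Grimme, 1 M) at ωB97X-D/def2-TZVP on geometries from B3LYP-D3(BJ)/def2-SVP in the gas phase, with each barrier counted from the complex of the two partners, wherever nothing else is named. On the cost of reshaping the partners, the electronic distortion energy of partner B at B3LYP-D3(BJ)/def2-SVP in the gas phase, 6.9 kcal/mol, is smaller than that of partner A, 24.0 kcal/mol. Their contact at the saddle point brings an electronic interaction energy of -17.8 kcal/mol between the two distorted partners at the transition state at B3LYP-D3(BJ)/def2-SVP in the gas phase. The reaction as a whole comes to a reaction energy of -19.9 kcal/mol between the minima at the two ends of the path, in free energy (low modes after Grimme, 1 M) at ωB97X-D/def2-TZVP//B3LYP-D3(BJ)/def2-SVP in the gas phase. One measure of the climb is a barrier that comes to 13.2 kcal/mol above the separated molecules, in electronic energy at B3LYP-D3(BJ)/def2-SVP in the gas phase. The climb that the question asks for stands at a barrier that comes to 29.5 kcal/mol above the complex of the two partners, in free energy (low modes after Grimme, 1 M) at ωB97X-D/def2-TZVP//B3LYP-D3(BJ)/def2-SVP in the gas phase. The blind forecast of 22.0 kcal/mol for the barrier in free energy (low modes after Grimme, 1 M) above the complex of the two partners at ωB97X-D/def2-TZVP//B3LYP-D3(BJ)/def2-SVP in the gas phase lies 7.5 kcal/mol under the calculated value.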